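`[CH:9]#[N+:3][O-:5].FC(F)(F)/[N:7]=[CH:6]/c1ccccc1>>FC(F)(F)[N:7]1[CH:9]=[N:3][O:5][C@H:6]1c1ccccc1`

`C=C[C:9]#[N+:3][O-:5].FC(F)(F)/[N:7]=[CH:6]/c1ccccc1>>C=C[C:9]1=[N:3][O:5][C@H:6](c2ccccc2)[N:7]1C(F)(F)F`

One class holds both reactions shown: taken from left to right as drawn, either one is a 1,3-dipolar cycloaddition of a nitrile oxide to an imine.

Both reactions take the same imine: N7 carries the trifluoromethyl group, C6 carries a hydrogen atom and the phenyl ring, and a double bond joins N7 to C6. The other molecule on the left-hand side is in both cases a nitrile oxide, a chain of C9, N3 and O5 with a triple bond between C9 and N3, a formal positive charge on N3 and a formal negative charge on O5. The right-hand side of each reaction is one molecule, built around a five-membered ring that runs from C9 through N3, O5, C6 and N7 back to C9. Two bonds form, C9-N7 and O5-C6, in both members. N7-C6 drops to a single bond, C9-N3 is a double bond on the right-hand side, and the formal charges on N3 and O5 are gone. No pair of atoms bonded on the left-hand side is parted on the right-hand side. The one changed group stands on C9: the hydrogen member has a hydrogen atom there, the vinyl member a vinyl group. On the left-hand side this group sits directly on the carbon end of the nitrile oxide. On the right-hand side it sits on the same atom, now the ring carbon between N3 and N7, so on both sides it is attached to an atom whose bonds change.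

What is compared throughout is the reaction energy at B3LYP-D3(BJ)/def2-SVP in the gas phase; which member has the lower, that is the more negative, reaction energy is said only for differences above 1.0 kcal/mol; the four numbers rest on the structures optimised at B3LYP-D3(BJ)/def2-SVP, on which the harmonic frequencies are computed at the same level; for both members the reaction energy is taken between the separate, relaxed molecules of the two sides, right-hand side less left-hand side; the conditions behind a free energy are an ideal gas at 1 atm for each molecule, and 298.15 K; both reactions join two molecules into one; the entropy lost with the free motion of two molecules enters only the free energy, with a plus sign.

The reaction energies in electronic energy are -33.3 kcal/mol (the hydrogen member) and -31.5 kcal/mol (the vinyl member); the two differ by 1.8 kcal/mol, with the hydrogen member the lower.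

The hydrogen member's reaction energy in free energy amounts to -17.7 kcal/mol, the vinyl member's to -14.8 kcal/mol: a difference of 2.9 kcal/mol, and the hydrogen member lies lower.

Subtracting the hydrogen member's reaction energy from the vinyl member's gives the energy of a formal exchange: the vinyl member's reaction forwards, the hydrogen member's backwards.

As the kind of energy changes, the hydrogen member's reaction energy shifts by +15.6 kcal/mol, the vinyl member's by +16.7 kcal/mol; the difference between the two changes by 1.1 kcal/mol, from +1.8 kcal/mol to +2.9 kcal/mol.

Within the class (81 counted pairs from 67 reactions), the median shift of a reaction energy is 17.3 kcal/mol in size, the median change of a difference 0.8 kcal/mol; eight in ten differences change by 1.7 kcal/mol or less; ranking is possible in electronic energy for 67 pairs: in free energy the ranking comes out the same in 58, opposite in none, too close to call in 9; this pair was itself counted for the class.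

For one more pair from the class, the difference in electronic energy serves as the estimate in free energy, to within 1.7 kcal/mol eight times out of ten; the lower member stays the lower in 58 of 67 pairs that can be ranked; one reaction energy alone shifts by 17.3 kcal/mol in the median, at least double the 0.8 kcal/mol of a difference; the accuracy of the harmonic treatment is not what these counts test.

Held against that rule, this pair's difference changes by 1.1 kcal/mol, within the rule's 1.7 kcal/mol; the hydrogen member stays the lower member, in electronic energy and in free energy.

How often such an estimate holds was counted on some computed cases of the class; for further cases it may hold less often.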